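Start with the groups on the reacting atoms as drawn, here in `CC(C)[C:9]1=[CH:7][C@@:4](C)([C:1](C)=O)[CH:6]=[CH:3]1>>CC(C)[C:9]1=[CH:3][C@H:6]([C:1](C)=O)[C:4](C)=[CH:7]1`: C4 carries a methyl group and an acetyl group, bound through the carbonyl carbon C1, and each of its two ring neighbours, C6 and C7, carries one hydrogen. As drawn, from left to right, this step is a [1,5]-sigmatropic shift of an acyl group around a cyclopentadiene ring.

What is the reactant, then? It is a five-membered carbon ring with C4 as its one saturated member. Go round from C4 and you meet C6, C3, C9 and C7, and then C4 again. The ring holds two double bonds, C6-C3 and C9-C7, with the single bond C3-C9 between them. The isopropyl group is on C9, and C3 carries a hydrogen.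

Which carbon does the acetyl group reach? It reaches C6, the ring neighbour of C4 that carries a hydrogen and stands in the double bond to C3. The C1-C4 bond breaks, and the new bond C1-C6 forms. Inside the acetyl group you see no change: C1 keeps its oxygen and its methyl group.

What happens in the ring? C6-C3 drops to a single bond, and so does C9-C7. C4-C7 rises to a double bond, and C3-C9 rises to a double bond.

Does any hydrogen change its carbon? No: C3, C6 and C7 each carry one hydrogen on both sides of the reaction.

The product, `C[C:1](=O)[C@H:6]1[CH:3]=[C:9](C(C)C)[CH:7]=[C:4]1C`, has C6 as its saturated ring carbon, bearing the acetyl group and a hydrogen, while C4 bears the methyl group and stands in a double bond to C7.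

Counted from the reactant at its lowest located minimum: electronic energies, gas phase, geometries from B3LYP-D3(BJ)/def2-SVP throughout. From B3LYP-D3(BJ)/def2-SVP to ωB97M-V/def2-TZVP this step's barrier goes from 26.9 kcal/mol to 30.3 kcal/mol: by +3.4 kcal/mol. Eight of ten of the 136 steps of its class computed alike show a move between 0.0 kcal/mol and +3.3 kcal/mol, with a median of +2.2 kcal/mol: this step lies over the upper end of that span. For a next step of this class computed alike: add the class's median to the barrier at B3LYP-D3(BJ)/def2-SVP and allow for 2.2 kcal/mol: in eight of ten or more of these steps the sum lay that near the barrier at ωB97M-V/def2-TZVP. For this step too the sum came within the allowance: 29.1 kcal/mol, 1.2 kcal/mol from its barrier at ωB97M-V/def2-TZVP; the allowance is the longer of the span's two sides, so a step beyond the span's nearer end can still lie within the allowance; taken as it is, the barrier at B3LYP-D3(BJ)/def2-SVP misses that at ωB97M-V/def2-TZVP by 3.4 kcal/mol; this step is itself among the 136 steps counted.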